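In `[BH3-:6][NH3+:4].C[C@H](F)[CH:5]=[O:2]>>[BH2:6][NH2:4].C[C@H](F)[CH2:5][OH:2]`, the amine borane has B6 and N4 joined to each other, each bearing three hydrogens, with a formal minus charge on B6 and a formal plus charge on N4; the aldehyde has C5 double-bonded to O2, and the carbon next to C5 carries a fluorine, a methyl group and one hydrogen. As drawn, from left to right, this step is a transfer of two hydrogens from an amine borane to a carbonyl group. H6 passes from B6 to C5: the B6-H6 bond breaks and the H6-C5 bond forms. H4 passes from N4 to O2: the H4-N4 bond breaks and the H4-O2 bond forms. C5-O2 drops to a single bond, and O2 ends as the hydroxyl oxygen of a fluoro alcohol, with C5 bearing two hydrogens. On the right, the aminoborane has neutral B6 and N4, each bearing two hydrogens. Each barrier stands above the separated molecules; the geometries are those optimised in the gas phase, and a solvent model enters by single-point energies on them; barriers are told in electronic energy, at B3LYP-D3(BJ)/def2-SVP. This step has a barrier of 4.6 kcal/mol in a conductor-like polarizable continuum model of acetonitrile and one of 5.8 kcal/mol in the SMD (solvation model based on density) continuum model of acetonitrile: a change of +1.2 kcal/mol. With 292 steps of this class counted, this change of model moves the barrier by +1.4 kcal/mol in the median; +1.1 kcal/mol to +1.6 kcal/mol covers eight of ten steps; this step, itself counted, lies within that span. If a further step of this class is in question, the barrier in the SMD model of acetonitrile is estimated as the one in the conductor-like model of acetonitrile plus 1.4 kcal/mol; the margin that goes with the estimate is 0.3 kcal/mol, the span's greatest distance from the median; the margin is on the shift alone, not on how true either model is. On the present step 4.6 kcal/mol plus 1.4 kcal/mol comes out at 6.0 kcal/mol; computed in the SMD model of acetonitrile, the barrier is 5.8 kcal/mol; the gap, 0.2 kcal/mol, lies inside the margin; the barrier in the conductor-like model of acetonitrile, left as it is, lies 1.2 kcal/mol from the value computed in the SMD model of acetonitrile.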